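Notes to self on a cycloaddition series with one varied group. Start with the drawing of the methyl member: `C/[CH:1]=[CH:7]/[CH:8]=[CH2:4].Brc1ccc(C[CH:5]=[O:9])cc1>>C[C@H:1]1[CH:7]=[CH:8][CH2:4][O:9][C@H:5]1Cc1ccc(Br)cc1`. The aldehyde `[O:9]=[CH:5]Cc1ccc(Br)cc1` is common to all four members. Its carbonyl carbon C5 carries a hydrogen and a methylene arm that leads to a bromine-bearing benzene ring. The diene partner is a chain of four carbons, C1, C7, C8 and C4, with an unsubstituted methylene end at C4 and the varied group on C1. In the methyl member that diene is `[CH2:4]=[CH:8]/[CH:7]=[CH:1]/C`. The other three are `[CH2:4]=[CH:8]/[CH:7]=[CH:1]/C(F)(F)F` with the trifluoromethyl group, `[CH2:4]=[CH:8]/[CH:7]=[CH:1]/[N+](=O)[O-]` with the nitro group and `[CH2:4]=[CH:8]/[CH:7]=[CH:1]/Br` with bromine. The variation sits directly on a reacting atom, C1.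

Grouping by the atom attached to C1 gives carbon in the methyl and trifluoromethyl members, nitrogen in the nitro member and bromine in the bromo member. The nitrogen of the nitro group bears a formal plus charge and one of its oxygens a formal minus charge.

As drawn, the same change happens in all four. C1-C5 forms and C4-O9 forms, closing a six-membered ring of C1, C7, C8, C4, O9 and C5. C5-O9 drops to a single bond, as do C1-C7 and C8-C4, and C7-C8 rises to a double bond. The methyl product is `C[C@H]1C=CCO[C@H]1Cc1ccc(Br)cc1`.

What ranking would one expect from these drawings alone? The forecaster reasoned that O9 would act as the nucleophilic end and attack C4. It reasoned that negative character would develop on C1 and that C1 would then close onto an electron-poor C5. The forecaster expected that the nitro member would have the lowest barrier because the nitro group should delocalise the charge on C1 and make C4 the most electrophilic diene carbon. Bromine was thought to be a weaker acceptor giving a moderate version of the same polarisation, and the forecaster expected that the bromo member would sit second. The forecaster judged that the trifluoromethyl group would withdraw by induction but could not delocalise charge into a pi system. Its size should also get in the way at the C1-C5 contact, and the forecaster expected that this member would land third. The forecaster argued that the methyl group would push electrons the wrong way for this regiochemistry, and it expected that the methyl member would have the highest barrier.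

Now the energies. Unless something else is named, an energy here is an electronic energy at ωB97M-V/def2-TZVP on geometries from B3LYP-D3(BJ)/def2-SVP in the gas phase and a barrier is counted from the separated molecules. The blind forecast that the barriers would rise in the order the nitro member, the bromo member, the trifluoromethyl member and the methyl member holds as far as the calculation tells them apart: in rising order of the barrier in electronic energy above the separated molecules at ωB97M-V/def2-TZVP//B3LYP-D3(BJ)/def2-SVP in the gas phase: the nitro member, 20.2 kcal/mol; the trifluoromethyl member, 22.2 kcal/mol, and the bromo member, 22.6 kcal/mol, about the same; the methyl member, 24.3 kcal/mol. The spread across the series comes out as a range of 4.1 kcal/mol between the lowest and the highest value of the barrier in electronic energy above the separated molecules at ωB97M-V/def2-TZVP//B3LYP-D3(BJ)/def2-SVP in the gas phase in the series. Beside that stands a range of 4.2 kcal/mol between the lowest and the highest value of the barrier in electronic energy above the separated molecules at B3LYP-D3(BJ)/def2-SVP in the gas phase in the series.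

What else changes from member to member? Reaction energy comes up for a look here. In rising order of the reaction energy in electronic energy between the separate, relaxed molecules of the two sides at ωB97M-V/def2-TZVP//B3LYP-D3(BJ)/def2-SVP in the gas phase: the bromo member, -30.8 kcal/mol; the nitro member, -27.9 kcal/mol, and the trifluoromethyl member, -27.0 kcal/mol, and the methyl member, -26.9 kcal/mol, about the same.

On to the saddle points, with one convention for the charges. The bond orders are of Wiberg's kind, in the IAO basis and the charges are IAO charges, at B3LYP-D3(BJ)/def2-SVP. The transition state is central in all four members. Starting with the oxygen end of the new ring, in rising order of the length of C4-O9 at the transition state: the nitro member, 1.94 Å; the bromo member, 1.99 Å, and the trifluoromethyl member, 1.99 Å, and the methyl member, 2.01 Å, about the same. At the carbon end the optimised structures have C1-C5 at 2.05 Å at the transition state of the methyl member and C1-C5 at 2.11 Å at the transition state of the nitro member. The remaining two have C1-C5 at 2.08 Å at the transition state of the bromo member and C1-C5 at 2.08 Å at the transition state of the trifluoromethyl member.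

And the carbon that bears the varied group? In rising order of the charge on C1 at the transition state: the bromo member, -0.22 e, and the trifluoromethyl member, -0.22 e, about the same; the methyl member, -0.13 e, and the nitro member, -0.13 e, about the same. Does the charge on C1 at the transition state go along with the barrier? Among the four members, in two of the four pairs that differ in both, the lower barrier in electronic energy above the separated molecules at ωB97M-V/def2-TZVP//B3LYP-D3(BJ)/def2-SVP in the gas phase goes with the more negative charge on C1 at the transition state, in the other two with the less negative: the two do not go one way together; in one further pair the barrier differs though that charge does not. On the aldehyde side, the methyl member carries 0.16 e on C5 at the transition state of the methyl member and -0.45 e on O9. The nitro member carries 0.18 e on C5 at the transition state of the nitro member and -0.43 e on O9.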